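`c1ccc([C:2]#[N+:3][CH2-:6])cc1.Brc1ccc([C:9]#[CH:7])cc1`

Two bonds have to be made in this step, C2-C9 and C6-C7, and you can read both off the reaction as drawn: `c1ccc([C:2]#[N+:3][CH2-:6])cc1.Brc1ccc([C:9]#[CH:7])cc1>>Brc1ccc([C:9]2=[CH:7][CH2:6][N:3]=[C:2]2c2ccccc2)cc1`. As drawn, from left to right, this step is a 1,3-dipolar cycloaddition of a nitrile ylide to an alkyne.

What are the two molecules? The ylide `[CH2-:6][N+:3]#[C:2]c1ccccc1` has a chain of three reacting atoms: C2, N3 and C6. C2 bears a phenyl ring and is triply bonded to N3, which carries a positive formal charge and no hydrogen. C6 is a methylene end with two hydrogens and a negative formal charge, joined to N3 by a single bond as drawn. The alkyne `[CH:7]#[C:9]c1ccc(Br)cc1` holds the triple bond C9-C7. C7 is the end that bears a hydrogen. C9 bears a benzene ring, and that ring has a bromine atom on the carbon opposite the point of attachment.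

Which end of the alkyne meets which end of the ylide? Read the labels. C9, the carbon with the bromophenyl ring, joins C2, the carbon with the phenyl ring. C7, the carbon with the hydrogen, joins C6, the methylene end.

And what breaks? No bond breaks outright, as you can see from the drawing: C2 and C6 both stay on N3, and C9 stays joined to C7. C9-C7, a triple bond in the alkyne, is a double bond in the product.

What is new in the product? You now have a five-membered ring of C2, C9, C7, C6 and N3, with a carbon-nitrogen double bond at C2 and no formal charges left. C2 keeps its phenyl ring, C9 its bromophenyl ring, and C6 is now a ring methylene.

Both barriers count from the separated molecules, at B3LYP-D3(BJ)/def2-SVP, with geometries and harmonic frequencies of that level, as ideal gases at 298.15 K and 1 atm each; in this class two molecules meet at the saddle point. Added here are the changes in zero-point energy and thermal enthalpy and the entropy term, which is minus the temperature times the change in entropy. 2.3 kcal/mol in electronic energy, 15.5 kcal/mol in free energy: a correction of +13.2 kcal/mol. Two molecules become one unit at the saddle point, so free motion turns into vibration: the entropy term alone comes to +12.8 kcal/mol. Over 31 counted reactions of the class: a median of +12.4 kcal/mol, +11.3 kcal/mol to +13.9 kcal/mol for four in five; here it lies inside that range. Among these reactions a correction of +12.4 kcal/mol brought the electronic barrier to the one in free energy, within a margin of 1.5 kcal/mol, in at least four cases in five. This reaction's own sum, 14.7 kcal/mol, misses the computed 15.5 kcal/mol by 0.8 kcal/mol: inside the margin.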